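In `C[O:9][CH:4](C)/[N:5]=[C:7](\N)O>>C[O:9][C:7](N)(O)/[N:5]=[CH:4]/C`, the bond C7-O9 has to be made and the bond C4-O9 has to be broken. By its class are meant the steps of two public data sets, computed anew, that share its pattern of bonds formed, broken and changed in order between the same elements.

What is the reactant? It is a neutral open-chain molecule with eight heavy atoms. The chain runs from a methoxy group through C4 and N5 to C7. The oxygen of the methoxy group is O9, and it is bonded to C4.

What sits at the reacting atoms? C4 has four single bonds: to a hydrogen, to a methyl group, to O9 and to N5. N5 has two neighbours, C4 and C7, and its bond to C7 is drawn double. C7 bears an amino group and a hydroxyl group besides N5. O9 bears its methyl group besides C4.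

Which atoms take part in the change? The four reacting atoms are C4, N5, C7 and O9. The methyl group on O9, the methyl group on C4, the amino group and the hydroxyl group all keep their bonds as drawn, and every hydrogen stays on its atom. Reactant and product are therefore isomers. At the saddle point these four reacting atoms form a ring of four atoms.

What is new in the product? C7-O9 forms and C4-O9 breaks, while C7-N5 drops to a single bond and C4-N5 rises to a double bond. C7 now bears four single bonds, one of them to the methoxy oxygen, and C4 bears only its hydrogen and its methyl group besides the double bond to N5.

On geometries from B3LYP-D3(BJ)/def2-SVP throughout: electronic energies in the gas phase, with barriers from the minimum at the reactant end of the path. This step's barrier is 61.5 kcal/mol at M06-2X/def2-TZVP and 56.9 kcal/mol at ωB97M-V/def2-TZVP: it moves by -4.6 kcal/mol. Over 72 steps of the class, computed alike, that change has a median of -3.7 kcal/mol; its middle eight tenths run from -4.5 kcal/mol to -2.5 kcal/mol: this step lies under the lower end of that span. What to allow for on a next step of this class computed alike: 1.2 kcal/mol around the barrier at M06-2X/def2-TZVP with the class's median added, as in eight of ten or more of these steps. For this step too the sum came within the allowance: 57.8 kcal/mol, 0.9 kcal/mol from its barrier at ωB97M-V/def2-TZVP; the allowance is the longer of the span's two sides, so a step beyond the span's nearer end can still lie within the allowance; taken as it is, the barrier at M06-2X/def2-TZVP misses that at ωB97M-V/def2-TZVP by 4.6 kcal/mol; this step is one of the 72 steps counted.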